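The bonds to make in `COC[C:8]#[N+:6][CH2-:9].C[N:1]=[CH2:7]>>COC[C:8]1=[N:6][CH2:9][N:1](C)[CH2:7]1` are C8-C7 and C9-N1. Nothing has to break, C8-N6 drops from a triple to a double bond, and C7-N1 drops to a single bond. The product `COCC1=NCN(C)C1` holds a five-membered ring. The step drawn here, read from left to right, is a 1,3-dipolar cycloaddition of a nitrile ylide to an imine.

The step passes a saddle point. How high does that saddle point stand, and how far does the answer depend on the kind of energy and on the level of theory? A height needs a convention. The setting, unless another is named: electronic energy, ωB97M-V/def2-TZVP//B3LYP-D3(BJ)/def2-SVP, the gas phase, with a barrier measured from the separated molecules. On that footing, the climb from the two molecules to the saddle point comes out as a 6.3 kcal/mol barrier at ωB97M-V/def2-TZVP//B3LYP-D3(BJ)/def2-SVP in the gas phase, in electronic energy, above the separated molecules.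

What becomes of this number once the nuclei vibrate? The zero-point correction brings a 7.8 kcal/mol barrier at ωB97M-V/def2-TZVP//B3LYP-D3(BJ)/def2-SVP in the gas phase, in electronic energy with zero-point energy, above the separated molecules. Enthalpy is the next kind of energy, and the calculation places the same saddle point at a 7.2 kcal/mol barrier at ωB97M-V/def2-TZVP//B3LYP-D3(BJ)/def2-SVP in the gas phase, in enthalpy, above the separated molecules.

And in free energy? Here the saddle point stands at a 19.4 kcal/mol barrier at ωB97M-V/def2-TZVP//B3LYP-D3(BJ)/def2-SVP in the gas phase, in free energy (harmonic, 1 atm), above the separated molecules. On the geometry's own level, the barrier, counted from the separated molecules, rises by 13.1 kcal/mol when free energy (harmonic, 1 atm) takes the place of electronic energy at B3LYP-D3(BJ)/def2-SVP in the gas phase.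

How are the soft vibrations to be treated? The treatment of low modes after Grimme gives each vibration an entropy between that of a harmonic oscillator and that of a free rotor, closer to the rotor the softer the vibration, while zero-point energy and enthalpy stay harmonic. With this treatment the computed height is a 20.0 kcal/mol barrier at ωB97M-V/def2-TZVP//B3LYP-D3(BJ)/def2-SVP in the gas phase, in free energy (low modes after Grimme, 1 atm), above the separated molecules.

What does the standard state do? On the harmonic route, the change of standard state brings a 17.5 kcal/mol barrier at ωB97M-V/def2-TZVP//B3LYP-D3(BJ)/def2-SVP in the gas phase, in free energy (harmonic, 1 M), above the separated molecules. With the low modes treated after Grimme, the same change brings an 18.1 kcal/mol barrier at ωB97M-V/def2-TZVP//B3LYP-D3(BJ)/def2-SVP in the gas phase, in free energy (low modes after Grimme, 1 M), above the separated molecules.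

Now the level of theory, back in electronic energy. Level after level on the same structures (the saddle point and the minima on both sides, from B3LYP-D3(BJ)/def2-SVP), the barrier in electronic energy above the separated molecules in the gas phase reads 3.8 kcal/mol at B3LYP-D3(BJ)/def2-SVP, 8.4 kcal/mol at B3LYP/6-31G(d), 5.5 kcal/mol at B3LYP-D3(BJ)/def2-TZVP, 2.7 kcal/mol at PBE0-D3(BJ)/def2-SVP and 6.3 kcal/mol at ωB97M-V/def2-TZVP.

How does each level stand against the one that made the geometries? Take the basis set: from B3LYP-D3(BJ)/def2-SVP to B3LYP-D3(BJ)/def2-TZVP//B3LYP-D3(BJ)/def2-SVP the barrier, counted from the separated molecules, rises by 1.7 kcal/mol; both barriers are in electronic energy in the gas phase. Then the functional: from B3LYP-D3(BJ)/def2-SVP to PBE0-D3(BJ)/def2-SVP//B3LYP-D3(BJ)/def2-SVP the barrier, counted from the separated molecules, falls by 1.1 kcal/mol; both barriers are in electronic energy in the gas phase. The third comparison is this: from B3LYP-D3(BJ)/def2-SVP to B3LYP/6-31G(d)//B3LYP-D3(BJ)/def2-SVP the barrier, counted from the separated molecules, rises by 4.6 kcal/mol; both barriers are in electronic energy in the gas phase.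

Where does the step lead? The path ends with a reaction energy of -53.1 kcal/mol at B3LYP-D3(BJ)/def2-SVP in the gas phase, in electronic energy, between the minima at the two ends of the path. The step has a reaction energy of -61.1 kcal/mol at ωB97M-V/def2-TZVP//B3LYP-D3(BJ)/def2-SVP in the gas phase, in electronic energy, between the minima at the two ends of the path.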